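`FC(F)(F)[C:3]([CH:4]=[CH2:2])=[CH2:7].O=C[C:5](Br)=[CH2:6]`

Student: When somebody quotes "the barrier" of this cycloaddition, which number is meant?

Start with the bonds. C2-C6 forms and C7-C5 forms, and these two new bonds join the diene `[CH2:2]=[CH:4][C:3](=[CH2:7])C(F)(F)F` to the alkene `[CH2:6]=[C:5](Br)C=O`. Within the diene, C2-C4 drops to a single bond and C3-C7 drops to a single bond, while C4-C3 rises to a double bond. In the alkene, C6-C5 drops to a single bond. The product `O=C[C@:5]1(Br)[CH2:6][CH2:2][CH:4]=[C:3](C(F)(F)F)[CH2:7]1` is a six-membered carbocycle in which C5 carries both the bromine and the aldehyde group, and C3 keeps the trifluoromethyl group. At the saddle point the reacting atoms form a ring of six atoms, with the diene s-cis and the approach endo.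

How high is that saddle point, and how does the answer depend on what is counted? A convention comes before any value: energies are given in electronic energy at ωB97M-V/def2-TZVP//B3LYP-D3(BJ)/def2-SVP in the gas phase, unless something else is named, and a barrier is counted from the separated molecules. In that convention the computed result is a barrier of 15.1 kcal/mol in electronic energy above the separated molecules at ωB97M-V/def2-TZVP//B3LYP-D3(BJ)/def2-SVP in the gas phase.

Now walk through the kinds of energy. With the vibrational ground level included, the calculation has a barrier of 16.6 kcal/mol in electronic energy with zero-point energy above the separated molecules at ωB97M-V/def2-TZVP//B3LYP-D3(BJ)/def2-SVP in the gas phase. The enthalpy of activation is the difference in enthalpy between the transition state and the starting materials, thermal contributions included. For this step it comes out as a barrier of 16.1 kcal/mol in enthalpy above the separated molecules at ωB97M-V/def2-TZVP//B3LYP-D3(BJ)/def2-SVP in the gas phase. The next kind in line is a barrier of 29.6 kcal/mol in free energy (harmonic, 1 atm) above the separated molecules at ωB97M-V/def2-TZVP//B3LYP-D3(BJ)/def2-SVP in the gas phase. As for the size of that step at the geometry's own level, going from electronic energy to free energy (harmonic, 1 atm) at B3LYP-D3(BJ)/def2-SVP in the gas phase raises the barrier, counted from the separated molecules, by 14.5 kcal/mol. Treating the low modes differently leads to a barrier of 30.6 kcal/mol in free energy (low modes after Grimme, 1 atm) above the separated molecules at ωB97M-V/def2-TZVP//B3LYP-D3(BJ)/def2-SVP in the gas phase. Changing the standard state as well, the same saddle point stands at a barrier of 28.7 kcal/mol in free energy (low modes after Grimme, 1 M) above the separated molecules at ωB97M-V/def2-TZVP//B3LYP-D3(BJ)/def2-SVP in the gas phase.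

What do other levels make of the same geometries? On the geometries optimised at B3LYP-D3(BJ)/def2-SVP, the saddle point's and those of the minima on both sides, the barrier in electronic energy above the separated molecules in the gas phase comes to 7.4 kcal/mol at B3LYP-D3(BJ)/def2-SVP, 7.1 kcal/mol at B3LYP-D3(BJ)/6-31G(d), 11.7 kcal/mol at B3LYP-D3(BJ)/def2-TZVP and 15.1 kcal/mol at ωB97M-V/def2-TZVP. Against the geometry's own level, in electronic energy in the gas phase, the change from B3LYP-D3(BJ)/def2-SVP to B3LYP-D3(BJ)/def2-TZVP//B3LYP-D3(BJ)/def2-SVP raises the barrier, counted from the separated molecules, by 4.3 kcal/mol. With the other small basis, in electronic energy in the gas phase, the change from B3LYP-D3(BJ)/def2-SVP to B3LYP-D3(BJ)/6-31G(d)//B3LYP-D3(BJ)/def2-SVP moves the barrier, counted from the separated molecules, by 0.3 kcal/mol, which counts as about the same.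

The medium is the remaining variable. For the polar solvent, going from the gas phase to the SMD (solvation model based on density) continuum model of acetonitrile at B3LYP-D3(BJ)/def2-SVP, in electronic energy, moves the barrier, counted from the separated molecules, by 0.3 kcal/mol, which counts as about the same. For the other one, going from the gas phase to the SMD (solvation model based on density) continuum model of toluene at B3LYP-D3(BJ)/def2-SVP, in electronic energy, moves the barrier, counted from the separated molecules, by 0.1 kcal/mol, which counts as about the same.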